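The question is which bonds change in `O=C1[O:9][CH2:1][C@@H:2]1[OH:6]>>O=C1[O:9][C@@H:2]1[CH2:1][OH:6]`, and what stands at the reacting atoms on each side of the arrow. A class here gathers steps in which the same bonds change; in this step two carbon-oxygen bonds form and two carbon-oxygen bonds break; its fellow members are steps that start from one molecule, from two public data sets, recomputed here. For the class it counts which bonds change and which of them share an atom, nothing else in the molecule; no member has more than 9 non-hydrogen atoms.

O6-C1 forms and C2-O9 forms, while C1-O9 breaks and O6-C2 breaks. The reactant is a four-membered lactone, and its ring runs from the carbonyl carbon through the ester oxygen O9 to the methylene carbon C1, then on through the methine carbon C2 back to the carbonyl carbon. O9 is bonded to the carbonyl carbon and to C1. C1 bears two hydrogens and is bonded to C2. C2 bears one hydrogen and the hydroxyl oxygen O6, which carries its own hydrogen and makes the reactant a secondary alcohol. At the saddle point the reacting atoms O6, C1, O9 and C2 form a ring of four atoms. The product is a three-membered lactone, with a new ring made up of the carbonyl carbon, O9 and C2. C2 now bears O9 and a hydroxymethyl group, in which C1 holds O6 as a primary alcohol.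

B3LYP-D3(BJ)/def2-SVP, gas phase, for energies, geometries and harmonic frequencies alike; in this class one molecule passes through the saddle point, and both barriers count from the minimum at the reactant end of the path. No vibration is ever at rest; what all of them keep at absolute zero is the zero-point energy, and its change enters the barrier. For this step the calculation gives 71.0 kcal/mol in electronic energy and 68.2 kcal/mol with zero-point energy: its correction is -2.8 kcal/mol. 127 of this class's steps give a median correction of -3.4 kcal/mol; their middle four fifths span -4.2 kcal/mol to -2.8 kcal/mol; the step told here lies at the upper end of that range. For a further step of the class: its electronic barrier less 3.4 kcal/mol, margin 0.8 kcal/mol: enough in at least four of five counted steps. On this step the rule predicts 67.6 kcal/mol, the calculation finds 68.2 kcal/mol, 0.6 kcal/mol away, inside the margin.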